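I begin with the drawing: `C/[CH:9]=[N+:5](/C)[O-:6].CCOC(=O)C[C:4]#[CH:8]>>CCOC(=O)C[C:4]1=[CH:8][C@@H:9](C)[N:5](C)[O:6]1`. C9 carries a methyl group and one hydrogen. N5 carries a methyl group and is bonded to O6. N5 bears the formal positive charge and O6 the formal negative one. On the other molecule, C8 is the terminal alkyne carbon and bears one hydrogen. C4 bears a methylene, and a methylene separates the ester group from the triple bond. As drawn, from left to right, this step is a 1,3-dipolar cycloaddition of a nitrone to an alkyne. I commit to the bonds. C9-C8 forms. O6-C4 forms. C9-N5 drops to a single bond, and C4-C8 drops to a double bond. The product ring holds C4, C8, C9, N5 and O6.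

Now the height of the climb. The forecaster reasoned that the methylene would insulate the ester from the triple bond. It reasoned that neither partner would be strongly polarized and that the frontier orbital gap would be fairly large. The forecaster inferred its barrier guess from that gap. For the reaction energy, the forecaster reasoned that two pi bonds would give way to two new sigma bonds. It thought the ring would keep one carbon-carbon double bond and a weak nitrogen-oxygen bond. It argued that an alkyne addition would release more energy than an alkene addition.

I need a convention before any energy. The setting, unless another is named: electronic energy, ωB97M-V/def2-TZVP//B3LYP-D3(BJ)/def2-SVP, the gas phase, with a barrier measured from the separated molecules. How high is the saddle point? The calculation reaches a barrier that comes to 11.2 kcal/mol above the separated molecules, in electronic energy at ωB97M-V/def2-TZVP//B3LYP-D3(BJ)/def2-SVP in the gas phase. The blind forecast of 16.0 kcal/mol for the barrier in electronic energy above the separated molecules at ωB97M-V/def2-TZVP//B3LYP-D3(BJ)/def2-SVP in the gas phase turned out 4.8 kcal/mol too high.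

I keep the geometries and change only the level. The barrier in electronic energy above the separated molecules in the gas phase, always with the saddle point and the minima on both sides as optimised at B3LYP-D3(BJ)/def2-SVP, comes to 5.4 kcal/mol at B3LYP-D3(BJ)/def2-SVP, 9.6 kcal/mol at PBE0-D3(BJ)/def2-TZVP, 8.4 kcal/mol at ωB97X-D/def2-SVP, 14.2 kcal/mol at ωB97X-D/def2-TZVP and 11.2 kcal/mol at ωB97M-V/def2-TZVP. Now the shifts, one at a time. First, with B3LYP-D3(BJ)/def2-SVP as the reference, PBE0-D3(BJ)/def2-TZVP//B3LYP-D3(BJ)/def2-SVP gives a barrier, counted from the separated molecules, that is 4.2 kcal/mol higher, in electronic energy in the gas phase. Second, with B3LYP-D3(BJ)/def2-SVP as the reference, ωB97X-D/def2-SVP//B3LYP-D3(BJ)/def2-SVP gives a barrier, counted from the separated molecules, that is 3.0 kcal/mol higher, in electronic energy in the gas phase. Third, with B3LYP-D3(BJ)/def2-SVP as the reference, ωB97X-D/def2-TZVP//B3LYP-D3(BJ)/def2-SVP gives a barrier, counted from the separated molecules, that is 8.8 kcal/mol higher, in electronic energy in the gas phase.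

Where does the step lead? The calculated path reaches a reaction energy of -42.6 kcal/mol between the minima at the two ends of the path, in electronic energy at ωB97M-V/def2-TZVP//B3LYP-D3(BJ)/def2-SVP in the gas phase. It also shows a reaction energy of -38.9 kcal/mol between the minima at the two ends of the path, in electronic energy at B3LYP-D3(BJ)/def2-SVP in the gas phase. I find a reaction energy of -52.0 kcal/mol between the separate, relaxed molecules of the two sides, in electronic energy at ωB97M-V/def2-TZVP//B3LYP-D3(BJ)/def2-SVP in the gas phase. The blind forecast of -35.0 kcal/mol for the reaction energy in electronic energy between the separate, relaxed molecules of the two sides at ωB97M-V/def2-TZVP//B3LYP-D3(BJ)/def2-SVP in the gas phase turned out 17.0 kcal/mol too high.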